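In `O=Cc1cccc[c:9]1[N+:1]#[C-:7]>>O=Cc1cccc[c:9]1[C:7]#[N:1]` the bond to be made is C9-C7 and the bond to be broken is C9-N1. As drawn, from left to right, this step is a rearrangement of an isocyanide to a nitrile.

The reactant is a benzene ring with two groups on neighbouring ring carbons. One of these carbons, C9, bears the isocyano group. The other bears an aldehyde group, whose carbon has a double bond to oxygen and a single bond to hydrogen. The remaining four ring carbons each bear one hydrogen. The isocyano group is joined to the ring through its nitrogen: C9 is bonded to N1, and N1 is triply bonded to C7. C7 stands at the end of the group and bears no further atom. As drawn, N1 carries a formal positive charge and C7 a formal negative charge, and the molecule as a whole is neutral.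

The change is confined to three atoms: C9, N1 and C7. One bond forms and one bond breaks, and C9 stands at one end of both. The triple bond between the two atoms of the group is drawn on both sides of the arrow. The ring hydrogens and the aldehyde group are also drawn the same on both sides, and the aldehyde carbon stays bonded to its ring carbon, next to C9. Reactant and product are made up of the same atoms.

In the product, the new C9-C7 bond joins the ring to the carbon of a cyano group. C7 now bears the ring and the triple bond to N1, N1 is the end atom, and neither carries a formal charge.

Both barriers count from the reactant at its lowest located minimum, at B3LYP-D3(BJ)/def2-SVP, with geometries and harmonic frequencies of that level, as an ideal gas at 298.15 K and 1 atm; in this class one molecule passes through the saddle point. A Gibbs free energy of activation adds to the electronic barrier the changes in zero-point energy, thermal enthalpy and, times minus the temperature, entropy. 42.3 kcal/mol in electronic energy, 40.8 kcal/mol in free energy: a correction of -1.5 kcal/mol. 192 reactions counted for the class: a median correction of -1.5 kcal/mol, four in five between -1.9 kcal/mol and -1.3 kcal/mol; here it lies inside that range. A margin of 0.4 kcal/mol around the electronic barrier less 1.5 kcal/mol took in at least four in five of these reactions: keep it for a further reaction. 42.3 kcal/mol less 1.5 kcal/mol leaves 40.8 kcal/mol; computed: 40.8 kcal/mol; the gap, 0.0 kcal/mol, lies inside the margin.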